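Look first at what sits on the reacting atoms of `Fc1ccccc1[C:1](/[CH:7]=[CH:8]\[CH:5]=[CH2:6])=[O:9]`. C1 is a carbonyl carbon: it carries O9, a fluorophenyl ring with the fluorine next to the point of attachment, and the chain carbon C7. From C7 the chain runs through C8 and C5 to the methylene end C6, and the double bond between C7 and C8 is drawn cis. The product `Fc1ccccc1[C:1]1=[CH:7][CH:8]=[CH:5][CH2:6][O:9]1` has a six-membered ring with an oxygen in it.

Which bonds must change? Only one bond is new: C6-O9 forms. Around it the drawn double bonds all move by one place. C1-O9 drops to a single bond, C7-C1 rises to a double bond, C8-C7 drops to a single bond, C5-C8 rises to a double bond, and C6-C5 drops to a single bond.

What would you expect with the structures alone before you? The forecaster reasoned that six electrons would move round a single closed loop, with the oxygen lone pair taking part. It reasoned that the cis double bond would let the methylene end reach the oxygen with no isomerisation needed. The forecaster judged that the geometric cost of closing this ring should be small, and that the closure should be easier than that of an all-carbon triene. It thought the aryl group on C1 would slightly disfavour the loss of carbonyl conjugation, but that this would leave the character of the step unchanged. From all this it expected a barrier of middling height. The forecaster argued that one loop and one new bond should give a single saddle and a path in one stage. It pictured the new carbon-oxygen distance at the saddle as midway between its two end values, so the transition state should be central.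

Now walk along the path with me. Two conventions come in here: energies are given in electronic energy at B3LYP-D3(BJ)/def2-SVP in the gas phase, unless something else is named, and a barrier is counted from the minimum at the reactant end of the path, and the bond orders are of Wiberg's kind, in the IAO basis. Keep your eye on the gap between the methylene carbon and the oxygen. On the reactant side of the summit, 25% into the stretch of the path in which the bonds change, the electronic energy at B3LYP-D3(BJ)/def2-SVP in the gas phase stands at 15.4 kcal/mol above the minimum at the reactant end of the path; C6-O9 is 2.13 Å long (bond order 0.21). How high is the summit itself? The calculation finds a barrier in electronic energy above the minimum at the reactant end of the path at B3LYP-D3(BJ)/def2-SVP in the gas phase that comes to 16.9 kcal/mol. On the same geometries, the second method yields a barrier in electronic energy above the minimum at the reactant end of the path at ωB97M-V/def2-TZVP//B3LYP-D3(BJ)/def2-SVP in the gas phase that comes to 17.3 kcal/mol. Concerning the height, the blind forecast of 23.0 kcal/mol for the barrier in electronic energy above the minimum at the reactant end of the path at B3LYP-D3(BJ)/def2-SVP in the gas phase came out 6.1 kcal/mol too high. Where along the stretch does that summit stand? In the computed path, the transition state lies at 43% of the stretch of the path in which the bonds change. The blind forecast that the transition state would be central does not hold: judged by how far the bond changes have come, the transition state is early. Next look at the product end, where the ring is to be closed: 97% into the stretch of the path in which the bonds change, the electronic energy at B3LYP-D3(BJ)/def2-SVP in the gas phase stands at 1.4 kcal/mol above the minimum at the reactant end of the path; C6-O9 is 1.50 Å long (bond order 0.88). As for the shape of the whole walk, the blind forecast that the path would run in one stage holds: along the path the bonds change in one stage.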